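The bonds to be made and broken stand in the labelled reaction `C[C:2](=[CH2:3])[CH:4]=[O:8].C1C[CH:7]=[CH:1]O1>>C[C:2]1=[CH:4][O:8][C@@H:7]2CCO[C@@H:1]2[CH2:3]1`. The step drawn here, read from left to right, is a hetero-Diels-Alder reaction of a heterodiene with an alkene. The heterodiene, `[CH2:3]=[C:2](C)[CH:4]=[O:8]`, is an unsaturated aldehyde with the chain C3, C2, C4, O8: C3 is a methylene end double-bonded to C2, C2 carries a methyl group, and C4 carries a hydrogen and is double-bonded to O8. The alkene, `[CH:7]1=[CH:1]OCC1`, is a ring of five atoms with the C1-C7 double bond inside it; C1 carries the ring oxygen and a hydrogen, and C7 carries a hydrogen and a ring methylene group. Two bonds form: C3-C1 and O8-C7. C3-C2, C4-O8 and C1-C7 each drop to a single bond, and C2-C4 rises to a double bond. The product, `C[C:2]1=[CH:4][O:8][C@@H:7]2CCO[C@@H:1]2[CH2:3]1`, has two rings that share C1-C7: the five-membered ring of the alkene and a new ring of six atoms, C1, C3, C2, C4, O8 and C7. In the new ring, C2 keeps its methyl group, C4 bears O8, and C3 is a methylene group between C1 and C2. C1 and C7 are stereocentres, each drawn with a defined configuration. The comparison is of electronic energies in the gas phase; the geometries come from B3LYP-D3(BJ)/def2-SVP and stay the same at both levels; each reaction energy is taken between the separate, relaxed molecules of the two sides. This step's reaction energy is -27.1 kcal/mol at B3LYP-D3(BJ)/def2-SVP and -19.7 kcal/mol at B3LYP-D3(BJ)/def2-TZVP, a shift of +7.4 kcal/mol. For this class (174 counted steps), the median shift is +7.1 kcal/mol, with eight of ten between +6.6 kcal/mol and +7.9 kcal/mol; this step, one of those counted, lies inside that span. For a further step in this class, the estimate of the reaction energy at B3LYP-D3(BJ)/def2-TZVP is the value at B3LYP-D3(BJ)/def2-SVP plus 7.1 kcal/mol, usually to within 0.8 kcal/mol (how far the span above reaches from its median); the margin is on the shift between the two levels alone, not on how accurate either level is. This step by the rule: -27.1 kcal/mol plus 7.1 kcal/mol comes to -20.0 kcal/mol; the value computed at B3LYP-D3(BJ)/def2-TZVP is -19.7 kcal/mol; 0.3 kcal/mol apart, inside the margin.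

How often such an estimate holds was counted on some computed cases of the class; for further cases it may hold less often.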